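`[F:1][C:5][F:8].CC(C)(c1cccc(F)c1)[C:3]#[CH:6]>>CC(C)(c1cccc(F)c1)[C:3]1=[CH:6][C:5]1([F:1])[F:8]`

`[F:1][C:5][F:8].CC(=O)OCC(C)(C)[C:3]#[CH:6]>>CC(=O)OCC(C)(C)[C:3]1=[CH:6][C:5]1([F:1])[F:8]`

The two reactions shown share their class: either one, taken from left to right as drawn, is an addition of a singlet carbene to an alkyne (a cyclopropene forms).

The single change between the two structures lies in one group: the 3-fluorophenyl member carries a benzene ring with a fluorine meta to its point of attachment, and the acetoxymethyl member carries in its place a methylene carbon bonded to the single-bonded oxygen of an acetate ester. On the left-hand side of each reaction stand two separate molecules. One is the carbene, in which C5 is bonded to F1 and F8 and to no other atom. The other is a terminal alkyne with a triple bond between C3 and C6: C6 is the terminal carbon and bears a hydrogen, and C3 bears a quaternary carbon with two methyl groups. The right-hand side of each reaction is one molecule, a cyclopropene, whose three-membered ring consists of carbon atoms. Two bonds form, C5-C6 and C5-C3, and they close that ring. No bond is gone outright: C3-C6, triple on the left-hand side, is the ring double bond on the right-hand side. The changed group stands on the quaternary carbon, and that carbon is attached to C3. On both sides of each reaction, then, the group sits further off, two bonds from C3.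

The reaction energies compared are electronic ones, for the gas phase; at neither level is a structure relaxed again: reactants and products stand as optimised at B3LYP-D3(BJ)/def2-SVP; both reaction energies are defined alike: the difference between the separate, relaxed molecules of the two sides, with the left-hand side subtracted; reaction energies are ranked with their signs, the more negative being the lower, and not ranked at 1.0 kcal/mol or less apart. The 3-fluorophenyl member has a reaction energy of -54.2 kcal/mol at B3LYP/def2-SVP, the acetoxymethyl member one of -55.7 kcal/mol: the acetoxymethyl member is lower in reaction energy by 1.5 kcal/mol. At B3LYP-D3(BJ)/def2-SVP the 3-fluorophenyl member shows a reaction energy of -57.8 kcal/mol, the acetoxymethyl member one of -59.6 kcal/mol: a difference of 1.8 kcal/mol, and the acetoxymethyl member lies lower. Subtracting the 3-fluorophenyl member's reaction energy from the acetoxymethyl member's gives the energy of a formal exchange: the acetoxymethyl member's reaction forwards, the 3-fluorophenyl member's backwards. The shifts from B3LYP/def2-SVP to B3LYP-D3(BJ)/def2-SVP are -3.6 kcal/mol (the 3-fluorophenyl member) and -3.9 kcal/mol (the acetoxymethyl member); that takes the difference from -1.5 kcal/mol to -1.8 kcal/mol: a change of 0.3 kcal/mol. From 147 reactions of this class 249 pairs were formed and counted: by size, reaction energies shift by 4.6 kcal/mol in the median and differences change by 0.3 kcal/mol; eight in ten differences change by no more than 0.8 kcal/mol; 67 pairs can be ranked at B3LYP/def2-SVP, and at B3LYP-D3(BJ)/def2-SVP the ranking is unchanged in 54, reversed in 1 and lost, as too close, in 12; this pair was itself counted for the class. On a further pair from this class, estimate the difference at B3LYP-D3(BJ)/def2-SVP by the one at B3LYP/def2-SVP; eight times out of ten the two lie within 0.8 kcal/mol; of the 67 ranked pairs the ranking survives in 54; a difference changes by 0.3 kcal/mol in the median, a reaction energy on its own shifts by 4.6 kcal/mol: at least twice as much; whether either level is right in itself, these counts do not say. This pair's own difference changes by 0.3 kcal/mol between the two settings, within the rule's 0.8 kcal/mol; at B3LYP/def2-SVP as at B3LYP-D3(BJ)/def2-SVP, the lower reaction energy belongs to the acetoxymethyl member.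

How often such an estimate holds was counted on some computed cases of the class; for further cases it may hold less often.

With the geometries unchanged, a better level, ωB97M-V/def2-TZVP, gives reaction energies of -51.0 kcal/mol for the 3-fluorophenyl member and -51.7 kcal/mol for the acetoxymethyl member. By those values the two reaction energies are too close to rank.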